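Let us begin with what the forecaster could see: the structures, the bond changes, the level, the medium and the question asked. It could see no energy and no length from the calculation. On our board we write the reaction as it saw it: `c1(ccc(cc1)OC)-n1c(cc(n1)C[CH:5][c:4]1cc(ccc1)OC)-c1ccc(Cl)cc1.O=C(OC)[CH:6]=[CH2:7]>>O(c1ccc(cc1)-n1c(cc(C[C@H:5]([c:4]2cccc(c2)OC)[CH2:7][CH:6]C(=O)OC)n1)-c1ccc(cc1)Cl)C`.

We read the drawing first. C5 carries one hydrogen, the aryl ring at C4 and a methylene group that joins it to the pyrazole ring. C7 is the terminal methylene carbon of the methyl acrylate, and C6 carries the ester group. One bond forms, C5-C7. C7-C6 turns into a single bond, and in the product the radical centre stands on C6. We also keep an eye on C5-C4, which is drawn single on both sides.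

What happens here is an addition of a carbon radical to an alkene that carries an acceptor group.

Now the forecaster's reasoning. The forecaster reasoned that delocalisation from C5 into the aryl ring would be lost on addition. It reasoned that a stabilised radical should add less readily than an unstabilised alkyl radical. The forecaster expected the electron-poor alkene to give a favourable polar match. Attack at the methylene terminus should be easy. The forecaster assumed that the partners begin associated, and that their contacts would be partly given up at the transition state. It thought that tightening of soft modes should add to the free energy on top of the electronic barrier. From all this the forecaster inferred one figure for the barrier. The forecaster also inferred a length for C5-C7 at the saddle point, a little tighter than for a highly reactive alkyl radical.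

Let us fix our terms: values are gas-phase free energy (low modes treated after Grimme, 298 K, 1 atm), measured from the complex of both partners. Behind energies and geometries stands the neural network potential OrbMol v2.

How high is the climb? Here we write down a barrier of 10.1 kcal/mol. The blind guess of 12.0 kcal/mol for the barrier was 1.9 kcal/mol too high. The barrier counts from a single arrangement and conformer of the partners, and a lower one may exist.

For the whole step we note a reaction energy of -11.8 kcal/mol between the two end minima.

Next we turn to the geometry. At the alkene carbons the optimised structures have C7-C6 of length 1.33 Å at the start of the path, a C7-C6 distance of 1.36 Å at the transition state and a C7-C6 distance of 1.48 Å at the path's end. On the benzylic side we find C5-C4 of length 1.41 Å at the start of the path, a C5-C4 distance of 1.45 Å at the transition state and a C5-C4 distance of 1.51 Å in the path's last minimum.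

Now the new bond. The product has C5-C7 measuring 1.55 Å at the path's end, and the saddle point shows a C5-C7 distance of 2.19 Å at the transition state. The guess of 2.27 Å for C5-C7 lay 0.08 Å too long. The potential stands in for ωB97M-V with def2-TZVPD.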